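Notes to self on one pair. The 2-methoxyphenyl member: `COc1ccccc1[C:8]1=[C:4](C)[CH2:5][O:3][C:9](=O)[CH2:2]1>>COc1ccccc1[C:8]([C:4](C)=[CH2:5])=[CH2:2].O=[C:9]=[O:3]`. The acetoxy member: `CC(=O)O[C:8]1=[C:4](C)[CH2:5][O:3][C:9](=O)[CH2:2]1>>CC(=O)O[C:8]([C:4](C)=[CH2:5])=[CH2:2].O=[C:9]=[O:3]`. The pair shown is made of two reactions of a single class: each time, from left to right as drawn, a retro-hetero-Diels-Alder loss of carbon dioxide from a 3,6-dihydro-2-pyranone to a diene.

Same in both: the left-hand side is one molecule, a six-membered ring that runs C8, C4, C5, O3, C9, C2 and back to C8. A double bond joins C8 and C4, C4 carries a methyl group, and C9 is the carbonyl carbon of the ring. The right-hand side is two molecules: carbon dioxide, built from C9, O3 and the carbonyl oxygen, and a diene with the carbon chain C2, C8, C4, C5. Two bonds break, C2-C9 and C5-O3, and that cuts the ring into those two molecules. The other changes lie in bonds already present on the left: C2-C8 rises to a double bond, C4-C5 rises to a double bond, O3-C9 rises to a double bond, and C8-C4 drops to a single bond.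

One group differs, the one on C8. The 2-methoxyphenyl member has a benzene ring bonded to C8 through a ring carbon, with the methoxy group on the neighbouring ring carbon. The acetoxy member has its group bonded to C8 through the single-bonded oxygen. On the left, C8 is a ring atom at one end of the double bond; on the right, it is an inner carbon of the diene. On each side the group stands directly on an atom whose bonds change. Measured from C8, the broken bond C2-C9 starts one atom away, at C2, and the broken bond C5-O3 starts two atoms away, at C5.

The level B3LYP-D3(BJ)/def2-SVP and the gas phase are common to the four reaction energies; two reaction energies within 1.0 kcal/mol of each other are too close to call; otherwise the more negative one is named as the lower; one definition serves both members: right-hand side less left-hand side, taken between the separate, relaxed molecules of the two sides; the four numbers rest on the structures optimised at B3LYP-D3(BJ)/def2-SVP, on which the harmonic frequencies are computed at the same level; a molecule's zero-point-corrected energy takes in, beside the electronic energy, the energy that its harmonic vibrations keep at absolute zero. For the reaction energy in electronic energy the calculation returns 5.8 kcal/mol for the 2-methoxyphenyl member and 4.3 kcal/mol for the acetoxy member; the difference comes to 1.5 kcal/mol, and the lower value belongs to the acetoxy member. In the zero-point-corrected energy, 2.1 kcal/mol is computed as the reaction energy of the 2-methoxyphenyl member, 0.8 kcal/mol as that of the acetoxy member, so that the acetoxy member lies 1.3 kcal/mol lower. Subtracting the 2-methoxyphenyl member's reaction energy from the acetoxy member's gives the energy of a formal exchange: the acetoxy member's reaction forwards, the 2-methoxyphenyl member's backwards. On going from electronic energy to the zero-point-corrected energy the reaction energy of the 2-methoxyphenyl member shifts by -3.7 kcal/mol, the one of the acetoxy member by -3.5 kcal/mol: the difference goes from -1.5 kcal/mol to -1.3 kcal/mol, a change of 0.2 kcal/mol. For 300 counted pairs from 247 reactions of the class, one reaction energy shifts by 3.7 kcal/mol and a pair's difference by 0.1 kcal/mol (median sizes); in eight pairs out of ten the difference changes by 0.3 kcal/mol at most; a lower member can be named in electronic energy in 215 pairs: in the zero-point-corrected energy the same member is lower in 206, the other in none, and the call is too close in 9; the pairs counted for the class include this pair. Looking ahead to the next pair of this class, take the difference as it stands in electronic energy and use that value in the zero-point-corrected energy: eight pairs out of ten stay within 0.3 kcal/mol; the lower member stays the lower in 206 of 215 pairs that can be ranked; one reaction energy alone shifts by 3.7 kcal/mol in the median, at least double the 0.1 kcal/mol of a difference; the counts compare one setting with the other and give no verdict on the harmonic treatment. This pair's own difference changes by 0.2 kcal/mol between the two settings, within the rule's 0.3 kcal/mol; in electronic energy as in the zero-point-corrected energy, the lower reaction energy belongs to the acetoxy member.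

How often such an estimate holds was counted on some computed cases of the class; for further cases it may hold less often.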